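In `CC(C)(C)[C@@H:1]([O:2][CH:6]=[CH2:4])[CH:8]=[CH2:9]` the oxygen O2 joins two unsaturated arms. On one side stands a vinyl group, C6 bonded to O2 and doubly bonded to the terminal methylene C4. On the other side stands C1, a stereocentre that carries a tert-butyl group, one hydrogen and a second vinyl group made of C8 and the terminal methylene C9. The aldehyde `CC(C)(C)/[CH:1]=[CH:8]/[CH2:9][CH2:4][CH:6]=[O:2]` has the same atoms in another connection. C4-C9 forms and O2-C1 breaks. C6-O2 rises to a double bond, as does C1-C8, while C4-C6 drops to a single bond and so does C8-C9. The tert-butyl group ends on an alkene carbon, and O2 ends in an aldehyde group. At the saddle point considered here the reacting atoms form a ring of six atoms in a boat shape.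

From the structures alone, the forecaster reasoned that a rearrangement of this kind would normally pass through a chair. It expected the boat to pay for eclipsing in the forming ring and for repulsion between the inner hydrogens and the developing pi systems. The forecaster thought that the tert-butyl group on C1 would enlarge this penalty, and it expected the boat barrier to stand some way above that of a chair path of a simple parent ether. For the reaction energy, the forecaster argued that trading a single carbon-oxygen bond and a carbon-carbon double bond for a carbonyl group and a carbon-carbon single bond should release energy.

A convention is needed at this point: unless something else is named, an energy here is an electronic energy at ωB97M-V/def2-TZVP on geometries from B3LYP-D3(BJ)/def2-SVP in the gas phase, and a barrier is counted from the reactant at its lowest located minimum. For this boat saddle point the calculation gives a 36.0 kcal/mol barrier in electronic energy above the reactant at its lowest located minimum at ωB97M-V/def2-TZVP//B3LYP-D3(BJ)/def2-SVP in the gas phase. On the height of the climb, the blind forecast of 33.0 kcal/mol for the barrier in electronic energy above the reactant at its lowest located minimum at ωB97M-V/def2-TZVP//B3LYP-D3(BJ)/def2-SVP in the gas phase came out 3.0 kcal/mol too low. The blind forecast of -18.0 kcal/mol for the reaction energy in electronic energy between the separate, relaxed molecules of the two sides at ωB97M-V/def2-TZVP//B3LYP-D3(BJ)/def2-SVP in the gas phase came out 1.7 kcal/mol too low, which counts as a hit.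

The starting point of the count can be chosen differently. Counting from the other available zero yields a 35.9 kcal/mol barrier in electronic energy above the minimum at the reactant end of the path at ωB97M-V/def2-TZVP//B3LYP-D3(BJ)/def2-SVP in the gas phase.

The level of theory is the next choice: keeping the structures of the saddle point and of the minima on both sides as B3LYP-D3(BJ)/def2-SVP gave them, the barrier in electronic energy above the reactant at its lowest located minimum in the gas phase is 29.2 kcal/mol at B3LYP-D3(BJ)/def2-SVP, 29.2 kcal/mol at B3LYP/6-31G(d), 32.8 kcal/mol at PBE0-D3(BJ)/def2-SVP, 37.0 kcal/mol at ωB97X-D/def2-SVP and 36.0 kcal/mol at ωB97M-V/def2-TZVP. Expressed as shifts, set against B3LYP-D3(BJ)/def2-SVP, PBE0-D3(BJ)/def2-SVP//B3LYP-D3(BJ)/def2-SVP raises the barrier, counted from the reactant at its lowest located minimum, by 3.6 kcal/mol, both in electronic energy in the gas phase. In the same comparison, set against B3LYP-D3(BJ)/def2-SVP, ωB97X-D/def2-SVP//B3LYP-D3(BJ)/def2-SVP raises the barrier, counted from the reactant at its lowest located minimum, by 7.8 kcal/mol, both in electronic energy in the gas phase.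

The medium comes at the end. For the polar medium, going from the gas phase to the SMD (solvation model based on density) continuum model of acetonitrile at B3LYP-D3(BJ)/def2-SVP, in electronic energy, lowers the barrier, counted from the reactant at its lowest located minimum, by 1.2 kcal/mol. For the other medium, going from the gas phase to the SMD (solvation model based on density) continuum model of toluene at B3LYP-D3(BJ)/def2-SVP, in electronic energy, moves the barrier, counted from the reactant at its lowest located minimum, by 0.8 kcal/mol, which counts as about the same.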